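`CO[C:9]1=[C:6](C)[CH2:1]S[CH2:7]1`

The one change sits on C9: a methoxy group in `CO[C:9]1=[C:6](C)[CH2:1]S[CH2:7]1`, a methoxycarbonyloxy group in `COC(=O)O[C:9]1=[C:6](C)[CH2:1]S[CH2:7]1`. Everything else in the two molecules is identical, the methyl on C6 and the sulfur between C1 and C7 included. Each is a five-membered ring. The reaction, drawn for the methoxy member, is `CO[C:9]1=[C:6](C)[CH2:1]S[CH2:7]1>>CO[c:9]1[c:6](C)[cH:1]s[cH:7]1.[H][H]`, and the methoxycarbonyloxy member does this at the same named atoms. Three bonds are drawn as changing: H1-C1 breaks, C7-H7 breaks, and H1-H7 forms. The ring gives up one hydrogen from each of its two methylene carbons, and the two leave as one molecule.

Where does the group stand relative to all that? C9 neither gains nor loses any of those three bonds. C9 is bonded directly to C7, one of the two carbons that lose a hydrogen, and it reaches C1 through C6. The group hangs on an atom next to a reacting carbon.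

Open questions for later me. How high is the barrier with each group? At the transition state, does C7-H7, the bond beside the group, stand anywhere different from H1-C1? What charge does C7 carry? Where does the step end?

Barriers. Convention for all the energies below: the level is ωB97M-V/def2-TZVP//B3LYP-D3(BJ)/def2-SVP in the gas phase, the energies are given in electronic energy and a barrier is counted from the reactant at its lowest located minimum, unless something else is named. In the calculation, going from the methoxycarbonyloxy member to the methoxy member lowers the barrier in electronic energy above the reactant at its lowest located minimum at ωB97M-V/def2-TZVP//B3LYP-D3(BJ)/def2-SVP in the gas phase by 1.7 kcal/mol, from 65.5 kcal/mol to 63.8 kcal/mol.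

Now the two saddle points, one at a time. Convention for this part: the charges are IAO charges and the bond orders are of Wiberg's kind, in the IAO basis, at B3LYP-D3(BJ)/def2-SVP. The group stands on C9, and C7 is its neighbour. The bond to ask about now is C7-H7, set against H1-C1. Is either one further along in the methoxy member? C7-H7 and H1-C1 are about equally far along at the transition state of the methoxy member. And with the methoxycarbonyloxy group on C9? At the transition state of the methoxycarbonyloxy member, C7-H7 and H1-C1 are about equally far along. Where does each saddle point stand on the path from reactant to products? The transition state is central in both members. Then the remaining quantities, put side by side: the two members are about the same in the mean share of their change in bond order that the three forming and breaking bonds have made, the charge on H1, the charge on C1, the charge on H7 and the synchronicity, all at the transition state.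

That leaves C7, the carbon joined to the ring atom that bears the group. What charge does it carry at the saddle point with each group? The charge on C7 at the transition state of the methoxy member, -0.32 e, is more negative than that at the transition state of the methoxycarbonyloxy member, -0.29 e.

Where does the step end, once both hydrogens have gone? The products are `COc1cscc1C` or `COC(=O)Oc1cscc1C`, each beside `[H][H]`. The reaction energy in electronic energy between the separate, relaxed molecules of the two sides at ωB97M-V/def2-TZVP//B3LYP-D3(BJ)/def2-SVP in the gas phase for the methoxycarbonyloxy member, 18.3 kcal/mol, is higher than that for the methoxy member, 15.5 kcal/mol.

For a second look at the barriers, the barrier in electronic energy above the reactant at its lowest located minimum at B3LYP-D3(BJ)/def2-SVP in the gas phase for the methoxy member, 60.3 kcal/mol, is lower than that for the methoxycarbonyloxy member, 61.9 kcal/mol.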